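Start with the ring of five reacting atoms at the transition state, and read it off this reaction: `N#CC[C:2](CC#N)=[S+:1][O-:7].C[C:4]#[C:3]c1ncco1>>C[C:4]1=[C:3](c2ncco2)[C:2](CC#N)(CC#N)[S:1][O:7]1`. Walk round it with me: from C2 to S1, from S1 to O7, from O7 to C4, from C4 to C3, and from C3 back to C2. What is already joined at the start? In `N#CC[C:2](CC#N)=[S+:1][O-:7]` you see C2 doubly bonded to S1, with O7 on the sulfur, a formal plus charge on S1 and a formal minus charge on O7. C2 also carries two cyanomethyl groups. In the other partner, `C[C:4]#[C:3]c1ncco1`, C3 and C4 share a triple bond.

What must happen to close the ring? C2-C3 forms and O7-C4 forms, in the same step. C2-S1 drops to a single bond, and the triple bond between C3 and C4 is drawn double in the product, `CC1=C(c2ncco2)C(CC#N)(CC#N)SO1`. The formal charges are gone there. Notice the direction of addition: the carbon with the methyl group takes the oxygen, and the carbon with the varied group takes the carbon.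

Now, what differs from member to member? One thing: the group on C3. The first partner stays as it is, and C4 keeps its methyl group throughout. In every product the varied group sits on a ring atom, right next to C2. You can sort the members by the atom that binds this group to C3. Two members use carbon: the oxazol-2-yl member you have just seen, through a carbon of its own ring, and the difluoromethyl member, `C[C:4]#[C:3]C(F)F`. The methoxy member, `C[C:4]#[C:3]OC`, uses oxygen. The bromo member, `C[C:4]#[C:3]Br`, has the halogen directly on C3.

How high is the barrier, and does it move with this group? Energies from here on come in the setting, unless another is named: electronic energy, ωB97M-V/def2-TZVP//B3LYP-D3(BJ)/def2-SVP, the gas phase, with a barrier measured from the complex of the two partners. The calculation lines up the four members in rising order of the barrier in electronic energy above the complex of the two partners at ωB97M-V/def2-TZVP//B3LYP-D3(BJ)/def2-SVP in the gas phase: the oxazol-2-yl member, 26.9 kcal/mol, and the difluoromethyl member, 27.1 kcal/mol, and the methoxy member, 27.5 kcal/mol, and the bromo member, 27.7 kcal/mol, about the same. Across the series it finds a range of 0.8 kcal/mol between the lowest and the highest value of the barrier in electronic energy above the complex of the two partners at ωB97M-V/def2-TZVP//B3LYP-D3(BJ)/def2-SVP in the gas phase in the series.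

What else changes from member to member? Take one quantity at a time, and begin with the reaction energy. How much energy does closing the ring release? The calculation arranges the members in rising order of the reaction energy in electronic energy between the minima at the two ends of the path at ωB97M-V/def2-TZVP//B3LYP-D3(BJ)/def2-SVP in the gas phase: the difluoromethyl member, -52.2 kcal/mol, and the bromo member, -51.9 kcal/mol, about the same; the methoxy member, -50.0 kcal/mol; the oxazol-2-yl member, -48.0 kcal/mol.

Now a distance. How far apart are the oxygen and the methyl-bearing carbon at the transition state? The optimised structures stand in rising order of the length of O7-C4 at the transition state: the oxazol-2-yl member, 2.09 Å; the difluoromethyl member, 2.17 Å; the bromo member, 2.23 Å; the methoxy member, 2.31 Å.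

For bond orders and charges, charges are IAO charges and bond orders are Wiberg bond orders in the IAO basis, at B3LYP-D3(BJ)/def2-SVP. Where on the path does the transition state lie? The transition state is early in all four members. How far has each new bond come? Take the group that carries a ring: C2-C3 stands at 30% of its change in bond order at the transition state of the oxazol-2-yl member, and O7-C4 stands at 28% of its change in bond order. Turn to the group with two fluorines: C2-C3 stands at 34% of its change in bond order at the transition state of the difluoromethyl member, and O7-C4 stands at 25% of its change in bond order. With oxygen on C3, C2-C3 stands at 35% of its change in bond order at the transition state of the methoxy member, and O7-C4 stands at 23% of its change in bond order. With bromine on C3, C2-C3 stands at 31% of its change in bond order at the transition state of the bromo member, and O7-C4 stands at 24% of its change in bond order.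

Finally, look at the two carbons of the triple bond. What charge does the carbon with the varied group carry? The computed structures come in rising order of the charge on C3 at the transition state: the bromo member, -0.25 e; the difluoromethyl member, -0.17 e, and the oxazol-2-yl member, -0.16 e, about the same; the methoxy member, 0.08 e. And the carbon with the methyl group, at the other end of that triple bond? In rising order of the charge on C4 at the transition state: the methoxy member, -0.03 e; the bromo member, 0.06 e; the oxazol-2-yl member, 0.10 e, and the difluoromethyl member, 0.12 e, about the same.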